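I look at the drawing and read the groups: `CC/[C:9](C)=[S+:7]/[O-:1].C[C:3]#[C:8]Br>>CC[C@@:9]1(C)[S:7][O:1][C:3](C)=[C:8]1Br`. C9 carries a methyl group and an ethyl group, and it is doubly bonded to S7. S7 holds the formal positive charge and is bonded to O1, which holds the formal negative charge. In the other molecule, C3 and C8 are triply bonded. C3 carries a methyl group. C8 carries bromine.

As drawn, from left to right, this step is a 1,3-dipolar cycloaddition of a sulfine (a thiocarbonyl oxide) to an alkyne.

I pair up the atoms. C9-C8 forms. O1-C3 forms. C9-S7 drops to a single bond. C3 and C8 stay joined by a double bond in the product. I count the product ring: C9, S7, O1, C3 and C8, five atoms. Bromine stays on C8, and the methyl group stays on C3. In the product C9 holds four different groups: the methyl group, the ethyl group, S7 and C8.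

Now the saddle point. There the reacting atoms form a ring of five atoms. The saddle point and the minima on both sides were optimised at B3LYP-D3(BJ)/def2-SVP. Every other level is a single point on those geometries.

So I have open questions. How high is this saddle point? How far does that number differ from level to level? Which way does each shift go? I take the shifts ahead of the barriers.

What follows is electronic energy at B3LYP-D3(BJ)/def2-SVP in the gas phase wherever nothing else is named, with each barrier counted from the separated molecules.

I begin with the dispersion term. At B3LYP-D3(BJ)/def2-SVP, in electronic energy, the D3(BJ) dispersion term lowers the barrier, counted from the separated molecules, by 10.5 kcal/mol. Now I take the other levels one at a time. Going from B3LYP-D3(BJ)/def2-SVP to M06-2X/6-31G(d)//B3LYP-D3(BJ)/def2-SVP, in electronic energy in the gas phase, raises the barrier, counted from the separated molecules, by 3.6 kcal/mol. Next, going from B3LYP-D3(BJ)/def2-SVP to PBE0-D3(BJ)/def2-SVP//B3LYP-D3(BJ)/def2-SVP, in electronic energy in the gas phase, moves the barrier, counted from the separated molecules, by 0.4 kcal/mol, which counts as about the same. I move on to the next name: going from B3LYP-D3(BJ)/def2-SVP to ωB97M-V/def2-TZVP//B3LYP-D3(BJ)/def2-SVP, in electronic energy in the gas phase, raises the barrier, counted from the separated molecules, by 10.0 kcal/mol. I close the shifts here: going from B3LYP-D3(BJ)/def2-SVP to ωB97X-D/def2-SVP//B3LYP-D3(BJ)/def2-SVP, in electronic energy in the gas phase, raises the barrier, counted from the separated molecules, by 6.2 kcal/mol.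

Now I want the barriers themselves, in that same order. Keeping the structures of the saddle point and of the minima on both sides as B3LYP-D3(BJ)/def2-SVP gave them, the barrier in electronic energy above the separated molecules in the gas phase is 12.2 kcal/mol at B3LYP-D3(BJ)/def2-SVP, 22.7 kcal/mol at B3LYP/def2-SVP, 15.8 kcal/mol at M06-2X/6-31G(d), 12.6 kcal/mol at PBE0-D3(BJ)/def2-SVP, 22.2 kcal/mol at ωB97M-V/def2-TZVP and 18.4 kcal/mol at ωB97X-D/def2-SVP.

That leaves the other end of the path. What does the whole step come to at each level? I keep the same order. I start with a reaction energy of -66.4 kcal/mol in electronic energy between the separate, relaxed molecules of the two sides at B3LYP-D3(BJ)/def2-SVP in the gas phase. Beside it I write a reaction energy of -55.9 kcal/mol in electronic energy between the separate, relaxed molecules of the two sides at B3LYP/def2-SVP//B3LYP-D3(BJ)/def2-SVP in the gas phase. Then comes a reaction energy of -70.9 kcal/mol in electronic energy between the separate, relaxed molecules of the two sides at M06-2X/6-31G(d)//B3LYP-D3(BJ)/def2-SVP in the gas phase. Next I note a reaction energy of -72.7 kcal/mol in electronic energy between the separate, relaxed molecules of the two sides at PBE0-D3(BJ)/def2-SVP//B3LYP-D3(BJ)/def2-SVP in the gas phase. I add a reaction energy of -55.9 kcal/mol in electronic energy between the separate, relaxed molecules of the two sides at ωB97M-V/def2-TZVP//B3LYP-D3(BJ)/def2-SVP in the gas phase. I end on a reaction energy of -69.6 kcal/mol in electronic energy between the separate, relaxed molecules of the two sides at ωB97X-D/def2-SVP//B3LYP-D3(BJ)/def2-SVP in the gas phase.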